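Question: what happens to the atoms of the step `CC(=O)[C:4]#[N+:8][O-:7].CC[C:3](C)=[CH2:1]>>CC[C@:3]1(C)[C:4](C(C)=O)=[N:8][O:7][CH2:1]1`, and how high is its barrier? In `CC(=O)[C:4]#[N+:8][O-:7]` an acetyl group sits on C4, and C4 is joined by a triple bond to N8, which bears a formal positive charge and is bonded to O7, which bears a formal negative charge. In `CC[C:3](C)=[CH2:1]` C3 carries an ethyl group and a methyl group and is double-bonded to C1, a methylene end with two hydrogens and no other substituent. The step drawn here, read from left to right, is a 1,3-dipolar cycloaddition of a nitrile oxide to an alkene. Three atoms in a row react in the nitrile oxide: C4, N8 and O7. Two react in the alkene: C3 and C1. Two bonds form. C4-C3 joins the carbon bearing the acetyl group to the alkene carbon bearing the ethyl and methyl groups, and O7-C1 joins the oxygen to the methylene end. C4-N8 drops to a double bond, and C3-C1 drops to a single bond. The ethyl, methyl and acetyl groups take part in none of these bond changes, and the carbonyl of the acetyl group stands as drawn on both sides. At the saddle point C1, C3, C4, N8 and O7 form a ring of five atoms. New in `CC[C@:3]1(C)[C:4](C(C)=O)=[N:8][O:7][CH2:1]1` is a five-membered ring that holds the oxygen and the nitrogen next to each other. C3 now bears the ethyl group, the methyl group, C1 and C4, and is a stereocentre drawn in one configuration. C4 bears the acetyl group and a double bond to N8, C1 is a methylene between C3 and O7, and N8 and O7 carry no formal charge. Counted from the separated molecules: electronic energies, gas phase, geometries from B3LYP-D3(BJ)/def2-SVP throughout. -2.8 kcal/mol: by so much this step's barrier moves from M06-2X/def2-TZVP, 16.4 kcal/mol, to ωB97M-V/def2-TZVP, 13.6 kcal/mol. In its class, 1,453 steps computed alike, the same change comes to -3.1 kcal/mol in the median and to between -3.7 kcal/mol and -2.2 kcal/mol in eight of ten: this step lies inside that span. A next step of this class computed alike: its barrier at M06-2X/def2-TZVP plus the class's median, give or take 0.9 kcal/mol, is what to expect at ωB97M-V/def2-TZVP: it held in eight of ten or more of these steps. For this step too the sum came within the allowance: 13.3 kcal/mol, 0.3 kcal/mol from its barrier at ωB97M-V/def2-TZVP.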